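`CCc1ccc([N:3]2[CH2:1][C:6]2(C#N)C#N)cc1`

The bonds to name here are C6-C1 and N3-C1, and the reaction as drawn is `CCc1ccc([N:3]2[CH2:1][C:6]2(C#N)C#N)cc1>>CCc1ccc([N+:3](=[CH2:1])[C-:6](C#N)C#N)cc1`. As drawn, from left to right, this step is a ring opening of an aziridine to an azomethine ylide.

What do you have on the left? You have a three-membered ring of N3, C1 and C6, with nitrogen as its one heteroatom. Take the ring atoms in turn. C1 is a methylene carbon: it carries two hydrogens and is bonded to N3 and C6. C6 carries no hydrogen at all: beyond its ring bonds to N3 and C1, it bears two cyano groups, both on this one carbon. N3 has three bonds, two of them in the ring and the third to a benzene ring, and that benzene ring carries an ethyl group para to N3. The molecule is neutral, with no formal charge on any atom.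

What has to happen between these atoms? C6-C1 breaks, and with that the three-membered ring is open. N3-C1 rises to a double bond. Notice that C1 and N3 are neighbours on both sides of the arrow, so the bond between them changes its order and no pair of atoms becomes newly bonded. Nothing in the ethyl group, the benzene ring or the cyano groups is among the bonds that change.

And what does each reacting atom bear on the right? N3 carries a formal positive charge, with the methylene end C1 doubly bonded to it, and C6 carries a formal negative charge and keeps both cyano groups.

Geometries from B3LYP-D3(BJ)/def2-SVP; on them electronic energies in the gas phase, barriers from the reactant at its lowest located minimum. This step's barrier is 24.1 kcal/mol at B3LYP-D3(BJ)/def2-SVP and 24.7 kcal/mol at B3LYP-D3(BJ)/def2-TZVP: it moves by +0.6 kcal/mol. In its class, 57 steps computed alike, the same change comes to +0.6 kcal/mol in the median and to between 0.0 kcal/mol and +0.6 kcal/mol in eight of ten: this step lies at the upper edge of that span. Add the class's median to a barrier at B3LYP-D3(BJ)/def2-SVP: in eight of ten or more of these steps the sum lay within 0.6 kcal/mol of the barrier at B3LYP-D3(BJ)/def2-TZVP; on a next step of the class allow for as much. Tried on this step: 24.7 kcal/mol expected, 24.7 kcal/mol found at B3LYP-D3(BJ)/def2-TZVP: off by 0.0 kcal/mol, inside the allowance. B3LYP-D3(BJ)/def2-TZVP puts this step's barrier too low: on the same geometries ωB97M-V/def2-TZVP gives 32.1 kcal/mol.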